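Which bonds have to be made and broken in `COC(OC)/[C:7]([CH:4]=[CH2:1])=[CH:8]/[C:5](C)=[C:9]=O>>COC(OC)[C:7]1=[CH:4][CH2:1][C:9](=O)[C:5](C)=[CH:8]1`?

The one bond to be made is C9-C1, and no bond has to be broken outright; five further bonds change their order. As drawn, from left to right, this step is a six-electron ring closure of a dienylketene to a cyclohexa-2,4-dienone.

Start with the reactant. It holds an open chain of six carbons, running C1, C4, C7, C8, C5, C9, with an oxygen on C9. C1 is the methylene end of a vinyl group, and it shares a double bond with C4, which bears one hydrogen. C4 is bonded to C7. C7 carries the dimethoxymethyl group, a carbon with two methoxy groups and one hydrogen, and shares a double bond with C8, which bears one hydrogen. Across the C8-C7 double bond, as drawn, C4 and C5 stand on the same side. C5 bears a methyl group and is the substituted end of the ketene unit: it shares a double bond with C9, and C9 shares a second double bond with the oxygen. The two ends of the chain are C1 and C9, and these are the atoms that the new bond joins.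

Now the order changes along the chain. C9-C5 drops to a single bond, and C5-C8 rises to a double bond. C8-C7 drops to a single bond, C7-C4 rises to a double bond, and C4-C1 drops to a single bond.

The new C9-C1 bond closes a six-membered carbon ring. In it, C9 is a ketone carbon and C1 is a methylene carbon.

Counted from the reactant at its lowest located minimum: electronic energies, gas phase, geometries from B3LYP-D3(BJ)/def2-SVP throughout. Between B3LYP-D3(BJ)/def2-SVP and ωB97M-V/def2-TZVP this step's barrier moves by +3.2 kcal/mol: from 6.9 kcal/mol to 10.1 kcal/mol. The class's own record, 83 steps computed alike: a median move of +2.8 kcal/mol, eight of ten from +2.2 kcal/mol to +3.4 kcal/mol: this step lies inside that span. In eight of ten or more of these steps the class's median, added to the barrier at B3LYP-D3(BJ)/def2-SVP, gave the barrier at ωB97M-V/def2-TZVP to within 0.6 kcal/mol: on a next step of the class computed alike allow for that much. On this step itself 6.9 kcal/mol with the median added gives 9.7 kcal/mol, 0.4 kcal/mol from the 10.1 kcal/mol at ωB97M-V/def2-TZVP: within that allowance; without the median added the miss is 3.2 kcal/mol; this step is itself among the 83 steps counted.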